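The question is which bond forms in `C1(C=CC2(c3cc(OC)c([c:6]c3CN(C(C(F)(F)F)=O)CC2)OC[CH:3]=[CH2:1])C=C1)=O>>O=C1C=CC2(c3cc(OC)c4[c:6]([C@H:3](CO4)[CH2:1])c3CN(CC2)C(C(F)(F)F)=O)C=C1`, how long it is at the transition state and how high the barrier stands.

In the reactant, C6 is a carbon of the benzene ring that carries no hydrogen and bears the unpaired electron. One neighbour of C6 carries the allyloxy oxygen, and the other carries the benzylic methylene of the nitrogen ring. C3 is the internal alkene carbon, bonded to the methylene next to that oxygen and to the terminal carbon C1. The drawing shows a five-membered ring closure by an aryl radical onto an allyl group. C3-C6 is the new bond. C1-C3 turns into a single bond, and C1 bears the unpaired electron in the product.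

The forecaster reasoned that the unpaired electron in an in-plane orbital would make the aryl radical very reactive. It reasoned that the new carbon-carbon bond would be much stronger than the pi bond lost. The forecaster assumed that the short ether tether would reach C6 at low cost. It thought that rotating the allyl group and meeting the alkene at a suitable angle would supply the barrier. The forecaster concluded that the transition state would be early with a long forming bond and that the barrier would be low.

Now the geometry. The alkene bond shows C1-C3 of length 1.32 Å at the path's reactant end. The forming bond shows C3-C6 of length 2.36 Å at the saddle, next to a C1-C3 distance of 1.34 Å in the transition state. The closed ring shows C3-C6 of length 1.53 Å at the end of the path and a C1-C3 distance of 1.48 Å at the end of the path. On the transition-state distance, the blind guess of 2.29 Å for C3-C6 at the saddle point ended up 0.07 Å too short.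

How high is the barrier? The neural network potential OrbMol v2 supplied both energies and geometries. The scale is gas-phase electronic energy, from the minimum on the reactant side. The climb comes out as a 1.4 kcal/mol barrier. The blind guess of 5.5 kcal/mol for the barrier proved 4.1 kcal/mol too high. The step comes with a reaction energy of -33.8 kcal/mol from start to end of the path. One starting conformer underlies the barrier. The potential approximates ωB97M-V/def2-TZVPD.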